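`C1CC1[NH2+:5][BH3-:1].C1CC1[N:4]=[CH2:9]`

What is the barrier of the step below, and how does its number depend on the kind of energy and on where the count starts?

On the left, N5 carries a cyclopropyl group, H5, another hydrogen and the boron B1, which bears H1 and two other hydrogens; N5 has a formal plus charge and B1 a formal minus charge. In the partner, N4 carries a cyclopropyl group and a double bond to C9, an unsubstituted methylene end. The step as drawn is `C1CC1[NH2+:5][BH3-:1].C1CC1[N:4]=[CH2:9]>>C1CC1[NH:5][BH2:1].C1CC1[NH:4][CH3:9]`. The step drawn here, read from left to right, is a transfer of two hydrogens from an amine borane to an imine. H5-N5 and B1-H1 break, H5-N4 and H1-C9 form, and C9-N4 drops to a single bond.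

From the structures one would expect the hydridic H1 to meet the electrophilic C9 and the protic H5 to meet the basic N4. The forecaster reasoned that both bonds to hydrogen would stretch in one saddle point. It thought that the new bonds would repay this cost only in part. For the overall energy, the forecaster reasoned that hydrogenating the carbon-nitrogen double bond should be strongly favourable. It assumed that the change at B1 and N5 would be roughly neutral or slightly costly. It concluded that the step should run clearly downhill.

By convention here, unless something else is named, barriers are counted from the separated molecules and given in electronic energy, in the gas phase, at ωB97M-V/def2-TZVP//B3LYP-D3(BJ)/def2-SVP. The calculation gives a 13.2 kcal/mol barrier in electronic energy above the separated molecules at ωB97M-V/def2-TZVP//B3LYP-D3(BJ)/def2-SVP in the gas phase. The blind forecast of 22.0 kcal/mol for the barrier in electronic energy above the separated molecules at ωB97M-V/def2-TZVP//B3LYP-D3(BJ)/def2-SVP in the gas phase lies 8.8 kcal/mol over the calculated value.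

The kinds of energy come next. Zero-point energy brings an 11.4 kcal/mol barrier in electronic energy with zero-point energy above the separated molecules at ωB97M-V/def2-TZVP//B3LYP-D3(BJ)/def2-SVP in the gas phase. Enthalpy brings a 10.8 kcal/mol barrier in enthalpy above the separated molecules at ωB97M-V/def2-TZVP//B3LYP-D3(BJ)/def2-SVP in the gas phase. Free energy comes out as a 23.2 kcal/mol barrier in free energy (harmonic, 1 atm) above the separated molecules at ωB97M-V/def2-TZVP//B3LYP-D3(BJ)/def2-SVP in the gas phase. The treatment of low modes after Grimme gives each vibration an entropy between that of a harmonic oscillator and that of a free rotor, the closer to the rotor the softer the vibration, while zero-point energy and enthalpy stay harmonic. That treatment yields a 24.2 kcal/mol barrier in free energy (low modes after Grimme, 1 atm) above the separated molecules at ωB97M-V/def2-TZVP//B3LYP-D3(BJ)/def2-SVP in the gas phase. The molar standard state with harmonic modes yields a 21.3 kcal/mol barrier in free energy (harmonic, 1 M) above the separated molecules at ωB97M-V/def2-TZVP//B3LYP-D3(BJ)/def2-SVP in the gas phase. The same standard state with the Grimme treatment yields a 22.3 kcal/mol barrier in free energy (low modes after Grimme, 1 M) above the separated molecules at ωB97M-V/def2-TZVP//B3LYP-D3(BJ)/def2-SVP in the gas phase.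

The count can also start at the complex that the two partners form. From there the saddle point has a 24.2 kcal/mol barrier in electronic energy above the complex of the two partners at ωB97M-V/def2-TZVP//B3LYP-D3(BJ)/def2-SVP in the gas phase. Enthalpy there brings a 20.4 kcal/mol barrier in enthalpy above the complex of the two partners at ωB97M-V/def2-TZVP//B3LYP-D3(BJ)/def2-SVP in the gas phase. Free energy there comes to a 22.2 kcal/mol barrier in free energy (harmonic, 1 M) above the complex of the two partners at ωB97M-V/def2-TZVP//B3LYP-D3(BJ)/def2-SVP in the gas phase.

Now the end of the step. The step has a -29.7 kcal/mol reaction energy in electronic energy between the separate, relaxed molecules of the two sides at ωB97M-V/def2-TZVP//B3LYP-D3(BJ)/def2-SVP in the gas phase. The path has a -23.4 kcal/mol reaction energy in electronic energy between the minima at the two ends of the path at ωB97M-V/def2-TZVP//B3LYP-D3(BJ)/def2-SVP in the gas phase. The path also has a -22.6 kcal/mol reaction energy in electronic energy between the minima at the two ends of the path at B3LYP-D3(BJ)/def2-SVP in the gas phase. The blind forecast of -21.0 kcal/mol for the reaction energy in electronic energy between the separate, relaxed molecules of the two sides at ωB97M-V/def2-TZVP//B3LYP-D3(BJ)/def2-SVP in the gas phase lies 8.7 kcal/mol over the calculated value.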